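The bonds that have to be made and broken in `COC(=O)CC[C@:3]1([Cl:9])[N:6]=[N:2]1>>COC(=O)CC[C:3][Cl:9].[N:6]#[N:2]` lie among three atoms: C3-N6 and C3-N2 break, and N6-N2, a double bond as drawn on the left, is a triple bond as drawn on the right. As drawn, from left to right, this step is a loss of dinitrogen from a diazirine to a carbene.

The reactant is built around a three-membered ring of C3, N6 and N2. N6 and N2 are joined to each other by the double bond, and each of them is joined to C3 by a single bond. C3 is the one carbon of the ring, and it carries four single bonds: the two to N6 and N2, one to Cl9 and one to a carbon chain. That chain consists of two methylene groups and ends in a methyl ester, whose carbonyl carbon is the third carbon out from C3. N6 and N2 bear nothing beyond their ring bonds, and no formal charge is drawn on any atom. No hydrogen stands on C3 or on either nitrogen.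

The two bonds that break are the two that tie the nitrogen pair to the rest of the molecule, so the ring is lost with them. The chain and the ester group carry no labels, and their drawn bonds are identical on the two sides of the arrow. One molecule on the left gives two on the right. What is new on the right is a C3 that bears two bonds, one to Cl9 and one to the chain, as the carbene centre, and a separate molecule of dinitrogen, in which N6 and N2 are bonded to each other alone.

Both barriers count from the reactant at its lowest located minimum, at B3LYP-D3(BJ)/def2-SVP, with geometries and harmonic frequencies of that level, as an ideal gas at 298.15 K and 1 atm; in this class one molecule passes through the saddle point. A Gibbs free energy of activation adds to the electronic barrier the changes in zero-point energy, thermal enthalpy and, times minus the temperature, entropy. A correction of -2.1 kcal/mol leads from 34.3 kcal/mol in electronic energy to 32.2 kcal/mol in free energy. Four in five of 53 counted reactions of the class show a correction from -2.8 kcal/mol to -1.3 kcal/mol, median -2.1 kcal/mol; here it lies inside that range. A margin of 0.8 kcal/mol around the electronic barrier less 2.1 kcal/mol took in at least four in five of these reactions: keep it for a further reaction. 34.3 kcal/mol less 2.1 kcal/mol leaves 32.2 kcal/mol; computed: 32.2 kcal/mol; the gap, 0.0 kcal/mol, lies inside the margin.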